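Let us put the step on the board: `[c:7]1(c2ncccc2c(Cn2c3c(nn2)cccc3)cc1CN1CCCC1)[O-:2].C(=C)[CH2:4][Br:3]>>c1cc2c(cc1)nnn2Cc1c2c([c:7](c(c1)CN1CCCC1)[O:2][CH2:4]C=C)nccc2.[Br-:3]`. On the left, O2 bears the formal negative charge and sits on the ring carbon C7. One ring neighbour of C7 carries a methylene group linked to the pyrrolidine nitrogen; the other is a ring-fusion carbon bonded directly to a ring nitrogen. In the allyl bromide, C4 carries Br3 and a vinyl group. Comparing the two sides, the O2-C4 bond forms and the C4-Br3 bond breaks. What happens here is a halide displacement at carbon by an aryloxide. How high is the saddle point between these two sides? Which kind of energy do we quote, and from which zero do we count?

We fix the convention: values are gas-phase electronic energy, measured from the separated molecules, if nothing else is said. OrbMol v2 (a neural network potential) produced coordinates and energies. With that on the board, the calculation returns a 3.5 kcal/mol barrier above the separated molecules, in electronic energy. The barrier rests on one initial conformer.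

Now we leave the bare electronic energy and turn to free energy. The treatment of low modes after Grimme gives each vibration an entropy between that of a harmonic oscillator and that of a free rotor, nearer the rotor the softer the vibration, while zero-point energy and enthalpy stay harmonic. On the scale of free energy (1 atm, 298 K, low modes treated after Grimme), the barrier from the isolated molecules lies 13.5 kcal/mol higher than in electronic energy. Our second entry on the board is a 17.0 kcal/mol barrier above the separate molecules, in free energy.

From where else can we count? The two partners also form a minimum together, and it offers a zero of its own. For the electronic energy, we now write a 15.2 kcal/mol barrier above the complex of both partners, in electronic energy. The electronic barrier is 11.7 kcal/mol higher from the two partners' complex than from the isolated molecules. The free-energy entry beside it is a 15.7 kcal/mol barrier above the complex of both partners, in free energy. The potential approximates ωB97M-V in def2-TZVPD.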